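The furan `Br[c:5]1[cH:8][cH:9]o[cH:7]1` carries a bromine atom on C5. Its two carbons next to the ring oxygen, C7 and C9, each bear a hydrogen, and C7 is the direct neighbour of the brominated carbon. In the enone `[CH2:2]=[CH:1]C(=O)C(F)(F)F` the alkene carbon C1 is attached to the carbonyl group, which in turn holds the trifluoromethyl group, while C2 is a plain methylene end.

Which bonds must change? C9-C2 forms and C7-C1 forms, so a new carbocycle closes across the furan and the oxygen becomes a bridge in `O=C([C@H:1]1[CH2:2][C@H:9]2[CH:8]=[C:5](Br)[C@@H:7]1O2)C(F)(F)F`. C8-C5 rises to a double bond, and C2-C1 drops to a single bond. At the saddle point the reacting atoms form a ring of six atoms, and its shape is endo with the enone s-cis.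

How high is the barrier of this one saddle point, and in what sense? A convention comes before any value: the level is ωB97M-V/def2-TZVP//B3LYP-D3(BJ)/def2-SVP in the gas phase and the energies are given in electronic energy, unless something else is named; a barrier is counted from the separated molecules. In that convention the computed climb is a barrier of 13.0 kcal/mol in electronic energy above the separated molecules at ωB97M-V/def2-TZVP//B3LYP-D3(BJ)/def2-SVP in the gas phase.

What does zero-point energy do to it? The vibrational correction leads to a barrier of 14.3 kcal/mol in electronic energy with zero-point energy above the separated molecules at ωB97M-V/def2-TZVP//B3LYP-D3(BJ)/def2-SVP in the gas phase.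

What about enthalpy? The enthalpy of activation is the difference in heat content between the saddle point and the chosen starting point, thermal energy of motion included. For this step the calculation finds a barrier of 13.7 kcal/mol in enthalpy above the separated molecules at ωB97M-V/def2-TZVP//B3LYP-D3(BJ)/def2-SVP in the gas phase.

How large is the step to free energy? In the harmonic treatment, going from electronic energy to free energy (harmonic, 1 atm) at B3LYP-D3(BJ)/def2-SVP in the gas phase raises the barrier, counted from the separated molecules, by 14.8 kcal/mol. The resulting value is a barrier of 27.8 kcal/mol in free energy (harmonic, 1 atm) above the separated molecules at ωB97M-V/def2-TZVP//B3LYP-D3(BJ)/def2-SVP in the gas phase.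

Does the handling of the low modes matter? With them treated after Grimme, the same saddle point stands at a barrier of 28.7 kcal/mol in free energy (low modes after Grimme, 1 atm) above the separated molecules at ωB97M-V/def2-TZVP//B3LYP-D3(BJ)/def2-SVP in the gas phase.

And the standard state? Changing it alone yields a barrier of 26.8 kcal/mol in free energy (low modes after Grimme, 1 M) above the separated molecules at ωB97M-V/def2-TZVP//B3LYP-D3(BJ)/def2-SVP in the gas phase.

From where else can the count start? For this second starting point the optimised structures give a barrier of 18.5 kcal/mol in electronic energy above the complex of the two partners at ωB97M-V/def2-TZVP//B3LYP-D3(BJ)/def2-SVP in the gas phase. The free energy has its counterpart in a barrier of 20.4 kcal/mol in free energy (low modes after Grimme, 1 atm) above the complex of the two partners at ωB97M-V/def2-TZVP//B3LYP-D3(BJ)/def2-SVP in the gas phase.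

How far apart do the two zeros lie at the level of the geometries? There, counted from the complex of the two partners the barrier in electronic energy at B3LYP-D3(BJ)/def2-SVP in the gas phase is 7.9 kcal/mol higher than counted from the separated molecules. One caution: in a basis of this size each partner borrows the other's basis functions once the two are close, which lowers the complex and the transition state by a few kcal/mol against the separated molecules (basis-set superposition).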